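`N#Cc1cccc(/[C:6](=[CH:7]/[CH:5]=[CH2:8])[CH:9]=[CH2:1])c1>>N#Cc1cccc([C:6]2=[CH:9][CH2:1][CH2:8][CH:5]=[CH:7]2)c1`

`CC(=O)/[C:6](=[CH:7]/[CH:5]=[CH2:8])[CH:9]=[CH2:1]>>CC(=O)[C:6]1=[CH:9][CH2:1][CH2:8][CH:5]=[CH:7]1`

Taken from left to right as drawn, the one reaction is a 6 pi electrocyclic ring closure and so is the other.

The 3-cyanophenyl member and the acetyl member share the same six reacting carbon atoms and the same change of bonds. On the left-hand side of each stands an open chain with three double bonds, running C1, C9, C6, C7, C5, C8, with a methylene group at either end. On the right-hand side of each stands a ring of six carbon atoms with two double bonds. The bond that the right-hand side has and the left-hand side lacks is C8-C1: it forms between the two ends of the chain, so the ring closes. C5-C7 and C6-C9, single on the left-hand side, each rises to a double bond. C8-C5, C7-C6 and C9-C1, double on the left-hand side, each drops to a single bond. The one group that is changed stands on C6 on both sides, and so directly on an atom whose bonds change. In the 3-cyanophenyl member it is joined to C6 through a carbon of its benzene ring, and the cyano group sits two ring bonds from that carbon. In the acetyl member it is joined to C6 through its carbonyl carbon.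

The structures of reactants and products were optimised once, in the gas phase, and both media use them; what is compared throughout is the electronic reaction energy at B3LYP-D3(BJ)/def2-SVP; reaction energies are ranked with their signs, the more negative being the lower, and not ranked at 1.0 kcal/mol or less apart; right-hand side less left-hand side, taken between the reactant and the product, each at its lowest located minimum: that is either member's reaction energy.

Taken in the gas phase, the reaction energy is -18.8 kcal/mol in the 3-cyanophenyl member's case and -22.5 kcal/mol in the acetyl member's; the difference comes to 3.7 kcal/mol, and the lower value belongs to the acetyl member.

The 3-cyanophenyl member has a reaction energy of -18.5 kcal/mol in a conductor-like polarizable continuum model of toluene, the acetyl member one of -22.3 kcal/mol: a difference of 3.8 kcal/mol, and the acetyl member lies lower.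

The difference, the acetyl member's reaction energy less the 3-cyanophenyl member's, is itself a reaction energy: that of a formal exchange, the acetyl member's reaction run forwards and the 3-cyanophenyl member's run backwards.

As the medium changes, the 3-cyanophenyl member's reaction energy shifts by +0.3 kcal/mol, the acetyl member's by +0.2 kcal/mol; with its sign, the difference is -3.7 kcal/mol before and -3.8 kcal/mol after the change, 0.1 kcal/mol apart.

From 88 reactions of this class 108 pairs were formed and counted: by size, reaction energies shift by 0.2 kcal/mol in the median and differences change by 0.1 kcal/mol; eight in ten differences change by no more than 0.3 kcal/mol; a lower member is named in the gas phase in 81 pairs; in the conductor-like model of toluene that member stays lower in 77, gives way in none, and the call is too close in 4; this pair was itself counted.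

For a pair of the class that was not counted, no correction is applied: the difference in the gas phase is taken over in the conductor-like model of toluene, and eight times out of ten that misses by 0.3 kcal/mol or less; in 77 of the 81 ranked pairs the lower member stays the same; for a single reaction energy the median shift is 0.2 kcal/mol, two times the difference's 0.1 kcal/mol or more; what is measured is the change of medium, not the error of the continuum model.

This pair: a change of 0.1 kcal/mol in the difference, within the 0.3 kcal/mol that covers eight pairs in ten; the ranking is the same both times: the acetyl member lies lower in the gas phase and in the conductor-like model of toluene.

How often such an estimate holds was counted on some computed cases of the class; for further cases it may hold less often.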